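What does the barrier of this hydrogen transfer from carbon to nitrogen come to, how much does it depend on the way it is computed, and what do I allow for on a next step of the same kind?

Begin with the drawing, `O=C1C[N:6]2[C@H]1[CH2:2]2>>O=C1C[NH+:6]2[C@H]1[CH-:2]2`: C2 is a methylene carbon bearing H2 and one further hydrogen, and its neighbour N6 is a ring nitrogen with three carbon neighbours and no hydrogen. A hydrogen-nitrogen bond forms and a carbon-hydrogen bond breaks: this step and the other members of its class, steps that start from one molecule, taken from two public data sets and computed anew, share this pattern of bonds. Of a structure only the changing bonds, and which of them have an atom in common, decide on membership; 9 non-hydrogen atoms is the largest member's size.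

The reactant is an uncharged fused bicyclic ketone with six non-hydrogen atoms. A four-membered ring runs through N6, a methylene carbon, the ketone carbon and a methine carbon. A three-membered ring consists of N6, C2 and that same methine carbon, and the two rings share the bond between N6 and the methine carbon. The methine carbon is the one stereocentre drawn, and it links C2 to the ketone carbon. In the step, C2-H2 breaks and N6-H2 forms, and H2 passes between two atoms that are bonded to each other. In the product, N6 bears the former H2 and a formal positive charge, with four bonds in all, while C2 bears one hydrogen and a formal negative charge.

Counted from the minimum at the reactant end of the path: electronic energies, gas phase, geometries from B3LYP-D3(BJ)/def2-SVP throughout. -0.4 kcal/mol: by so much this step's barrier moves from B3LYP/def2-SVP, 67.5 kcal/mol, to B3LYP-D3(BJ)/def2-SVP, 67.1 kcal/mol. Over 223 steps of the class, computed alike, that change has a median of -0.2 kcal/mol; its middle eight tenths run from -0.6 kcal/mol to +0.2 kcal/mol: this step lies inside that span. In the median the class hardly moves, by -0.2 kcal/mol: what matters is the allowance; for a next step computed alike expect the barrier at B3LYP-D3(BJ)/def2-SVP within 0.4 kcal/mol of its barrier at B3LYP/def2-SVP plus the class's median: the sum lay that near in eight of ten or more of the steps counted. Taken as it is, this step's barrier at B3LYP/def2-SVP misses the one at B3LYP-D3(BJ)/def2-SVP by 0.4 kcal/mol; once the median is added the distance is 0.2 kcal/mol (the sum: 67.3 kcal/mol): within the allowance. The 223 steps counted include this step.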